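`C[C:9]1=[CH:10][CH2:3][S:5](=O)(=O)[CH2:1][CH:4]=[C:2]1C1OCCO1>>C/[C:9]([CH:10]=[CH2:3])=[C:2](\C1OCCO1)[CH:4]=[CH2:1].O=[S:5]=O`

`C[C:9]1=[CH:10][CH2:3][S:5](=O)(=O)[CH2:1][CH:4]=[C:2]1C(F)F>>C/[C:9]([CH:10]=[CH2:3])=[C:2](\C(F)F)[CH:4]=[CH2:1].O=[S:5]=O`

Taken from left to right as drawn, the one reaction is a cheletropic loss of sulfur dioxide from a 2,7-dihydrothiepine 1,1-dioxide to a hexa-1,3,5-triene whose middle double bond is cis along the chain and so is the other.

Both members share the labelled framework: the carbons C1, C2, C3, C4, C9 and C10, the sulfur S5 with its two oxygens, and a methyl group on C9. The left-hand side of each reaction is one molecule, a seven-membered ring of those six carbons and S5. The right-hand side is two molecules: an open chain of the six carbons and a separate molecule of sulfur dioxide around S5.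

The bonds C3-S5 and C1-S5 are gone on the right-hand side, and S5 has no bond to carbon there. C3-C10, C9-C2 and C4-C1, single on the left-hand side, are double bonds on the right-hand side. C10-C9 and C2-C4, double on the left-hand side, are single bonds on the right-hand side.

The one group that is changed stands on C2. In the 1,3-dioxolan-2-yl member it is a five-membered ring of three carbons and two oxygens, bonded to C2 through the carbon between the oxygens. In the difluoromethyl member it is a carbon bearing two fluorines and one hydrogen. C2 is itself an atom whose bonds change, as C9-C2 and C2-C4 both end on it. On the left-hand side C4 and C1 lie between C2 and S5 on one side of the ring, and C9, C10 and C3 on the other. On the right-hand side C2 is one of the two middle carbons of the chain.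

Which member has the lower, that is the more negative, reaction energy is said only for differences above 1.0 kcal/mol; the four reaction energies are computed at B3LYP-D3(BJ)/def2-SVP for the gas phase; the same structures, optimised at B3LYP-D3(BJ)/def2-SVP, are used for both kinds of energy, and the harmonic frequencies come from that level; right-hand side less left-hand side, taken between the separate, relaxed molecules of the two sides: that is either member's reaction energy; the conditions behind a free energy are an ideal gas at 1 atm for each molecule, and 298.15 K; where one molecule becomes two, vibration is traded for the free motion of a further molecule, and the entropy so gained puts the reaction energy in free energy below the electronic one.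

In electronic energy, 20.0 kcal/mol is computed as the reaction energy of the 1,3-dioxolan-2-yl member, 18.0 kcal/mol as that of the difluoromethyl member; the difluoromethyl member's reaction energy is the lower of the two, by 2.0 kcal/mol.

In free energy the reaction energy of the 1,3-dioxolan-2-yl member is 1.9 kcal/mol and that of the difluoromethyl member -0.3 kcal/mol: the difluoromethyl member is lower in reaction energy by 2.2 kcal/mol.

The difference, the difluoromethyl member's reaction energy less the 1,3-dioxolan-2-yl member's, is itself a reaction energy: that of a formal exchange, the difluoromethyl member's reaction run forwards and the 1,3-dioxolan-2-yl member's run backwards.

From electronic energy to free energy, -18.1 kcal/mol is the shift of the 1,3-dioxolan-2-yl member's reaction energy and -18.3 kcal/mol that of the difluoromethyl member's; with its sign, the difference is -2.0 kcal/mol before and -2.2 kcal/mol after the change, 0.2 kcal/mol apart.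

In this class, where 128 pairs of 92 reactions are counted, one reaction energy shifts by 17.9 kcal/mol and a pair's difference by 0.3 kcal/mol (median sizes); in eight pairs out of ten the difference changes by 0.7 kcal/mol at most; for the 82 pairs that can be ranked in electronic energy, the ranking in free energy is the same in 75, reversed in none and too close to call in 7; this pair is part of that count.

Looking ahead to the next pair of this class, take the difference in free energy to be its value in electronic energy: within 0.7 kcal/mol of that value eight times out of ten; of the 82 ranked pairs the ranking survives in 75; for a single reaction energy the median shift is 17.9 kcal/mol, two times the difference's 0.3 kcal/mol or more; the 0.7 kcal/mol reflects how the differences scatter, not how accurate the harmonic treatment is.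

This pair's own difference changes by 0.2 kcal/mol between the two settings, within the rule's 0.7 kcal/mol; in electronic energy as in free energy, the lower reaction energy belongs to the difluoromethyl member.

How often such an estimate holds was counted on some computed cases of the class; for further cases it may hold less often.

B3LYP-D3(BJ)/def2-SVP puts the electronic reaction energies too low: on the same geometries ωB97M-V/def2-TZVP gives +27.0 kcal/mol for the 1,3-dioxolan-2-yl member and +26.3 kcal/mol for the difluoromethyl member. By those values the two reaction energies are too close to rank. In free energy, by the same corrections as above, they become +8.9 kcal/mol for the 1,3-dioxolan-2-yl member and +8.0 kcal/mol for the difluoromethyl member, so there the two reaction energies are too close to rank. In free energy the step for the difluoromethyl member is therefore uphill, not downhill.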